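`CC[CH:2]=[C:5]=O.FC(F)(F)C=[C:6]=[O:4]`

Start with what hangs on the reacting atoms: one ketene has an ethyl group and a hydrogen on C2, its end carbon, and the other has a trifluoromethyl group on the carbon next to C6, with O4 as its oxygen. The reaction as drawn: `CC[CH:2]=[C:5]=O.FC(F)(F)C=[C:6]=[O:4]>>CC[C@H:2]1[C:5](=O)[O:4]/[C:6]1=C\C(F)(F)F`. As drawn, from left to right, this step is a [2+2] cycloaddition of two ketenes to a 4-alkylidene beta-lactone (the diketene type). Take the ethyl ketene on its own. C2 is double-bonded to C5, the central carbon, and C5 also has a double bond to an unlabelled oxygen. That oxygen stays on C5 as a carbonyl oxygen. Now the trifluoromethyl ketene. C6 is its central carbon, double-bonded to O4 and also to an unlabelled carbon that holds one hydrogen and the trifluoromethyl group. That unlabelled carbon keeps its double bond to C6 across the step. Note for later: two bonds form, both between the two molecules. C2-C6 is a new bond, from the end carbon of the ethyl ketene to the central carbon of the other molecule. C5-O4 is the other new bond, from the central carbon of the ethyl ketene to the oxygen of the other molecule. In the same step, C2-C5 drops to a single bond and C6-O4 drops to a single bond. New in the product is a four-membered ring of C2, C5, O4 and C6. C2 is now a stereocentre bearing the ethyl group and its hydrogen, C5 is the ring carbonyl carbon, O4 is the ring oxygen, and C6 bears the exocyclic double bond. Both barriers are electronic energies in the gas phase, counted from the separated molecules, on geometries from B3LYP-D3(BJ)/def2-SVP. The barrier of this step: 13.1 kcal/mol at B3LYP-D3(BJ)/def2-SVP; 14.8 kcal/mol at B3LYP-D3(BJ)/def2-TZVP; the move, +1.7 kcal/mol. Over 266 steps of the class, computed alike, that change has a median of +2.5 kcal/mol; its middle eight tenths run from +1.2 kcal/mol to +3.4 kcal/mol: this step lies inside that span. Add the class's median to a barrier at B3LYP-D3(BJ)/def2-SVP: in eight of ten or more of these steps the sum lay within 1.3 kcal/mol of the barrier at B3LYP-D3(BJ)/def2-TZVP; on a next step of the class allow for as much. For this step the sum is 15.6 kcal/mol and the barrier at B3LYP-D3(BJ)/def2-TZVP 14.8 kcal/mol: 0.8 kcal/mol apart, within the allowance.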